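Each end of the triple bond in `C[C:3]#[C:5]C` carries one methyl group, and nothing else sits on C3 or C5. Next to the reacting sulfur of `Fc1c(F)c(F)c([S:8][OH:6])c(F)c1F` stands a benzene ring with fluorine on all five of its free positions; the sixth ring carbon is attached to S8, and the other substituent on S8 is O6, which bears H6. Swapping the labels C3 and C5 gives the same drawing of the alkyne. The right-hand side is a single molecule, `C/[CH:3]=[C:5](\C)[S@:8](c1c(F)c(F)c(F)c(F)c1F)=[O:6]`. The step drawn here, read from left to right, is a syn addition of a sulfenic acid to an alkyne over five centres, giving the vinyl sulfoxide.

Reading the two sides against each other, two bonds are new on the product side: C3-H6 forms and C5-S8 forms. One bond is gone: O6-H6 breaks, so H6 passes from O6 to C3, and O6 stays on S8. C3-C5, a triple bond in the alkyne, is a double bond in the product. The link between S8 and O6, drawn single in the acid, is drawn double in the product. S8 now carries O6, the fluorinated ring and C5, and the drawing gives it one defined configuration. C3 has its methyl group and the former H6 beside the double bond; C5 has its methyl group and S8. Across C3-C5 the two methyl groups are drawn on one side, with H6 and S8 on the other. Every atom of both starting molecules ends up in the one product.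

Electronic energies in the gas phase are used throughout; by reaction energy is meant the difference between the separate, relaxed molecules of the two sides; one set of geometries, optimised at B3LYP-D3(BJ)/def2-SVP, serves both levels. For this step the calculation gives a reaction energy of -19.3 kcal/mol at B3LYP-D3(BJ)/def2-SVP and of -23.7 kcal/mol at ωB97M-V/def2-TZVP: a shift of -4.4 kcal/mol. In this class, with 289 steps counted, the same change of level shifts the reaction energy by -4.4 kcal/mol in the median, by -5.1 kcal/mol to -2.8 kcal/mol in eight of ten; this step is among those counted and lies inside that span. With a further step of this class in hand, take 4.4 kcal/mol off the value at B3LYP-D3(BJ)/def2-SVP, and the result estimates its reaction energy at ωB97M-V/def2-TZVP, allowing 1.6 kcal/mol, that span's farthest reach from its median; that margin is on the change of level alone. Worked on this step, -19.3 kcal/mol less 4.4 kcal/mol makes -23.7 kcal/mol: the value at ωB97M-V/def2-TZVP, to the tenth.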